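The methoxycarbonyloxy member: `COC(=O)O[C:8]1=[CH:5][C@@H:1](OC)[C:9]1=O>>COC(=O)O[C:8](/[CH:5]=[CH:1]\OC)=[C:9]=O`

The formyl member: `CO[C@H:1]1[CH:5]=[C:8](C=O)[C:9]1=O>>CO/[CH:1]=[CH:5]\[C:8](C=O)=[C:9]=O`

The two reactions drawn here belong to one class: read from left to right, each is an electrocyclic ring opening of a cyclobutenone to a vinylketene.

Same skeleton in both: a four-carbon ring holding one ketone, one ring double bond and one ring carbon that bears a methoxy group and a hydrogen. The labels mean the same in both members: C9 is the ketone carbon, C1 carries the methoxy group, C5 carries a hydrogen, C8 is the other alkene carbon, and the ring runs C1, C5, C8, C9 and back to C1. One bond breaks, C9-C1, and none forms. In the same step, C5-C1 rises to a double bond, C8-C5 drops to a single bond and C9-C8 rises to a double bond.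

The one change sits on C8: the methoxycarbonyloxy member has its methoxycarbonyloxy group there, bound through oxygen, and the formyl member has its formyl group there, bound through carbon. C8 is no end of the breaking bond. It is directly bonded to C9, which is an end of it, and C9-C8 and C8-C5 are both bonds of C8.

Each product is an open-chain vinylketene: C9 is the central ketene carbon and keeps its oxygen, C8 keeps the varied group, and C1 is the methoxy-bearing end of the new alkene.

For either member a barrier is the height above the reactant at its lowest located minimum; both levels are asked on one set of geometries, optimised at B3LYP-D3(BJ)/def2-SVP; no lower barrier is named where the two lie within 1.0 kcal/mol; every barrier below is an electronic energy in the gas phase.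

At M06-2X/def2-TZVP one finds a barrier of 40.5 kcal/mol for the methoxycarbonyloxy member and of 32.3 kcal/mol for the formyl member; the gap is 8.2 kcal/mol, and the lower barrier is the formyl member's.

At ωB97M-V/def2-TZVP the calculation gives 41.4 kcal/mol for the methoxycarbonyloxy member and 33.3 kcal/mol for the formyl member: the formyl member has the lower one, by 8.1 kcal/mol.

Set against M06-2X/def2-TZVP, ωB97M-V/def2-TZVP moves the methoxycarbonyloxy member's barrier by +0.9 kcal/mol and the formyl member's by +1.0 kcal/mol; taken as the formyl member's barrier less the methoxycarbonyloxy member's, the gap is -8.2 kcal/mol at M06-2X/def2-TZVP and -8.1 kcal/mol at ωB97M-V/def2-TZVP, a move of 0.1 kcal/mol.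

Across 350 counted pairs of 307 reactions in this class, the sizes of the moves have these medians: 0.8 kcal/mol for a barrier, 0.2 kcal/mol for a gap; for eight of ten gaps the move is 0.4 kcal/mol or less; where the gap is called at M06-2X/def2-TZVP, in 223 pairs, the order holds at ωB97M-V/def2-TZVP in 205, turns in none and is too close to call in 18; the count holds this pair too.

Should a further pair of this class come up, take the gap at M06-2X/def2-TZVP as the estimate of the gap at ωB97M-V/def2-TZVP, usually to within 0.4 kcal/mol; a barrier by itself moves by 0.8 kcal/mol in the median, at least twice as far as a gap (0.2 kcal/mol); these numbers are on the change of level alone, not on how true either level is.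

This pair's own move of the gap, 0.1 kcal/mol, lies within the 0.4 kcal/mol of eight in ten; and the order stands: the lower barrier is the formyl member's at M06-2X/def2-TZVP and at ωB97M-V/def2-TZVP.

How often such an estimate holds was counted on some computed cases of the class; for further cases it may hold less often.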